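`COC(=O)[c:8]1c(=O)o[cH:1][cH:4][cH:9]1.FC(F)(F)C(F)(F)[CH:5]=[CH2:6]`

Two new single bonds have to be made, C8-C5 and C1-C6, and no bond between heavy atoms is lost outright, in the reaction `COC(=O)[c:8]1c(=O)o[cH:1][cH:4][cH:9]1.FC(F)(F)C(F)(F)[CH:5]=[CH2:6]>>COC(=O)[C@@:8]12C(=O)O[C@@H:1]([CH:4]=[CH:9]1)[CH2:6][C@H:5]2C(F)(F)C(F)(F)F`. As drawn, from left to right, this step is a Diels-Alder reaction of a 2-pyrone with an alkene. The pyrone is a six-membered lactone ring in which the ring oxygen joins C1 to the carbonyl carbon, and that carbonyl carbon is joined to C8. The four carbons C8, C9, C4 and C1 form the diene chain of this ring, with C8-C9 and C4-C1 as its double bonds and C9-C4 as the single bond between them. At one end of the chain, C8 bears a methyl ester group and the ring carbonyl and has no hydrogen. At the other end, C1 bears one hydrogen and the ring oxygen. The alkene has its double bond between C5 and C6: C6 is a methylene end, and C5 bears one hydrogen and a pentafluoroethyl group. As drawn, the carbon with the ester group pairs with the carbon with the fluorinated group, and C1 pairs with the methylene end. C8-C9 drops to a single bond, C4-C1 drops to a single bond, C5-C6 drops to a single bond, and C9-C4 rises to a double bond. The product holds a new six-membered carbocycle of C8, C9, C4, C1, C6 and C5, spanned by the lactone unit; C8 now has four carbon neighbours, and C1 has two carbons, one hydrogen and the oxygen. Both barriers are electronic energies in the gas phase, counted from the separated molecules, on geometries from B3LYP-D3(BJ)/def2-SVP. This step's barrier reads 12.9 kcal/mol at B3LYP-D3(BJ)/def2-SVP and 20.2 kcal/mol at B3LYP-D3(BJ)/def2-TZVP, a move by +7.3 kcal/mol. Among the 180 steps of its class computed alike the median move is +4.8 kcal/mol; between +4.0 kcal/mol and +6.1 kcal/mol lie eight of ten: this step lies over the upper end of that span. For a next step of this class computed alike: add the class's median to the barrier at B3LYP-D3(BJ)/def2-SVP and allow for 1.3 kcal/mol: in eight of ten or more of these steps the sum lay that near the barrier at B3LYP-D3(BJ)/def2-TZVP. If nothing is added, this step's barrier at B3LYP-D3(BJ)/def2-SVP is 7.3 kcal/mol off the one at B3LYP-D3(BJ)/def2-TZVP; adding the median gives 17.7 kcal/mol and leaves 2.5 kcal/mol: outside the allowance. This step is one of the 180 steps counted.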